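`O=[C:8]=[CH:9]Cl.COC(=O)[CH:6]=[O:4]>>COC(=O)[C@H:6]1[C@@H:9](Cl)[C:8](=O)[O:4]1`

`O=[C:8]=[CH:9]Cl.C[CH:6]=[O:4]>>C[C@@H:6]1[C@H:9](Cl)[C:8](=O)[O:4]1`

Read from left to right, both reactions drawn here are of one class: each is a [2+2] cycloaddition of a ketene with a carbonyl compound to a beta-lactone.

Single change between the two: the group on C6. The methoxycarbonyl member has a methoxycarbonyl group there, an ester group bonded to C6 through its carbonyl carbon; the methyl member has a plain methyl group. The ketene is the same in both: chloroketene, with C8 as the central ketene carbon, double-bonded to its oxygen and to C9, and C9 carrying the chlorine and one hydrogen. The other molecule is an aldehyde in each member: C6 carries one hydrogen and the varied group and is double-bonded to O4. Note the position: the varied group sits directly on C6, an atom that gains a bond. Bonds, once for both members: C9-C6 forms, C8-O4 forms, C9-C8 drops to a single bond, C6-O4 drops to a single bond. Each product is a beta-lactone, a four-membered ring of three carbons and one oxygen. Going round the ring in both products: C6, C9, C8, O4, with C8 as the ring's carbonyl carbon, C9 carrying the chlorine, and C6 carrying the varied group.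

Every barrier below is computed at B3LYP-D3(BJ)/def2-SVP in the gas phase; one set of geometries, from B3LYP-D3(BJ)/def2-SVP, serves both kinds of energy, and the harmonic frequencies come from there too; a gap is called only where it is larger than 1.0 kcal/mol; for either member a barrier is the height above the separated molecules; the free energies are for 298.15 K, each molecule taken as an ideal gas at 1 atm; from two separated molecules a barrier in free energy also counts the free motion that is lost when the two move as one at the saddle point, which the electronic energy leaves out. In electronic energy one finds a barrier of 11.2 kcal/mol for the methoxycarbonyl member and of 14.2 kcal/mol for the methyl member, a gap of 3.0 kcal/mol with the methoxycarbonyl member as the lower. The barriers in free energy are 25.0 kcal/mol for the methoxycarbonyl member and 28.2 kcal/mol for the methyl member; the gap is 3.2 kcal/mol, and the lower barrier is the methoxycarbonyl member's. From electronic energy to free energy the methoxycarbonyl member's barrier moves by +13.8 kcal/mol and the methyl member's by +14.0 kcal/mol; the gap between the two, counted as the methyl member's barrier less the methoxycarbonyl member's, changes from +3.0 kcal/mol to +3.2 kcal/mol, by 0.2 kcal/mol. Across 461 counted pairs of 357 reactions in this class, the median size of a barrier's move is 14.1 kcal/mol, that of a gap's move 0.3 kcal/mol; 0.8 kcal/mol or less holds for eight of ten gaps; 338 of the pairs have a gap that is called in electronic energy: in free energy the order is kept in 325 of these, turned round in none and too close to call in 13; this pair is one of those counted. Where a further pair of the class comes in, what the gap is in electronic energy serves as the estimate in free energy, and 0.8 kcal/mol is what eight of ten keep within; a barrier by itself moves by 14.1 kcal/mol in the median, at least twice as far as a gap (0.3 kcal/mol); how true the harmonic treatment is lies outside these numbers. For this pair the gap's move is 0.2 kcal/mol: within the 0.8 kcal/mol of eight in ten; and the order stands: the lower barrier is the methoxycarbonyl member's in electronic energy and in free energy.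

How often such an estimate holds was counted on some computed cases of the class; for further cases it may hold less often.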